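`CC(=O)O[C@H:9]1[CH:3]=[CH:8][CH:7]=[CH:6]1`

Two bonds to one hydrogen define this case: H9-C9 breaks and H9-C6 forms. The reactant is `CC(=O)O[C@H:9]1[CH:3]=[CH:8][CH:7]=[CH:6]1`, a five-membered carbon ring in which C9 carries both the acetoxy group and H9, and in which C9 is joined on either side to C3 and to C6. The product is `CC(=O)O[C:9]1=[CH:3][CH:8]=[CH:7][CH2:6]1`. There the former H9 stands on C6, the ring neighbour of C9, and C9 keeps the acetoxy group alone. The hydrogen therefore passes between two adjacent ring carbons.

The drawn structures show that the remaining ring bonds must rearrange in the same step. C9-C3 rises to a double bond and C3-C8 drops to a single bond. C8-C7 rises to a double bond, and C7-C6 drops to a single bond. The two double bonds of the ring are thus displaced by one position, and the acetoxy-bearing carbon ends as part of a double bond. The ester group itself is drawn identically on both sides of the equation.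

Several questions remain open once the structures have been read. Does the path run through one stage or through several? Where on that path does the transition state lie? How do the two bonds to H9 stand at the highest point? And how high is the barrier?

Two conventions are needed for what comes next. In all that concerns the bonds, by bond order is meant the Wiberg bond order in the IAO basis. As to energies, unless something else is named, an energy here is an electronic energy at B3LYP-D3(BJ)/def2-SVP in the gas phase, and a barrier is counted from the minimum at the reactant end of the path.

On the shape of the path, the calculation finds that the path has a single stage. What is worth inspecting along it is the position of H9 relative to its two carbon partners, C9 and C6, together with the energy at that geometry. A point in the opening part of the stretch gives one such view: at 25% of the stretch of the path in which the bonds change the electronic energy at B3LYP-D3(BJ)/def2-SVP in the gas phase is 15.5 kcal/mol above the minimum at the reactant end of the path, with H9-C6 at 1.67 Å (bond order 0.10), H9-C9 at 1.15 Å (0.73).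

The next place to look is the top of the profile, where the same two distances and bond orders can be read again. In the computed path, the transition state lies at 52% of the stretch of the path in which the bonds change, and judged by how far the bond changes have come, the transition state is central. The geometry at the top is characterised as follows: at 52% of the stretch of the path in which the bonds change the electronic energy at B3LYP-D3(BJ)/def2-SVP in the gas phase is 25.3 kcal/mol above the minimum at the reactant end of the path, with H9-C6 at 1.34 Å (bond order 0.40), H9-C9 at 1.31 Å (0.43).

How far each of the two bonds to H9 has come can also be located separately on the path. For the bond that is given up, H9-C9 is half changed at 51% of the stretch of the path in which the bonds change. For the bond that is made, H9-C6 is half changed at 55% of that stretch. Beyond these two positions, nothing is claimed here about the relation between the two events.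

There remains the height of the barrier. The path's own profile yields a barrier in electronic energy above the minimum at the reactant end of the path at B3LYP-D3(BJ)/def2-SVP in the gas phase that comes to 25.3 kcal/mol. A single-point evaluation on the same geometries returns a barrier in electronic energy above the minimum at the reactant end of the path at ωB97M-V/def2-TZVP//B3LYP-D3(BJ)/def2-SVP in the gas phase that comes to 26.9 kcal/mol.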